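Let us put the step on the board and read it slowly: `CC(=O)/[CH:8]=[N+:6](/C)[CH2-:5].CC(=O)O[CH:4]=[CH2:7]>>CC(=O)O[C@@H:4]1[C@H:8](C(C)=O)[N:6](C)[CH2:5][CH2:7]1`.

The forecaster reasoned that the acetyl group on C8 should spread out negative charge and leave that carbon the poorer nucleophile. The step drawn here, read from left to right, is a 1,3-dipolar cycloaddition of an azomethine ylide to an alkene. Partner A is `[CH2-:5]/[N+:6](C)=[CH:8]\C(C)=O`, which bears C5, N6 and C8, and partner B is `[CH2:7]=[CH:4]OC(C)=O`, which bears C4 and C7.

The rest we can read off the drawing. C5 is a bare methylene, C8 bears the acetyl group, C4 bears the acetoxy group and C7 is a bare methylene. Two bonds form, C8-C4 and C5-C7. The product carries a five-membered ring with one nitrogen in it.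

The forecaster reasoned that C5 should carry the bulk of the nucleophilic character. It reasoned that the acetate oxygen on C4 should push electron density onto C7. Both partners were expected to be comparatively electron-rich, and the frontier orbital match was expected to be mediocre. So the forecaster expected a barrier somewhat above that of an ylide adding to an electron-poor alkene. C5-C7 should be the shorter contact at the transition state, since it would join the two unsubstituted carbons and engage the most nucleophilic ylide carbon. C8-C4 would be the longer contact, since it would join the two substituted carbons. The forecaster pictured both forming bonds as clearly engaged yet still beyond their final lengths, and it concluded that the transition state would be central.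

Now we turn to the calculation, beginning with the height of the climb. The level is ωB97M-V/def2-TZVP//B3LYP-D3(BJ)/def2-SVP in the gas phase, the energies are given in electronic energy and a barrier is counted from the separated molecules, unless something else is named. This step's numbers are for its exo transition state. For a start, the geometry calculation offers a barrier that comes to 5.9 kcal/mol above the separated molecules, in electronic energy at B3LYP-D3(BJ)/def2-SVP in the gas phase. On the board beside it we write a barrier that comes to 10.9 kcal/mol above the separated molecules, in electronic energy at ωB97M-V/def2-TZVP//B3LYP-D3(BJ)/def2-SVP in the gas phase. The blind forecast of 16.0 kcal/mol for the barrier in electronic energy above the separated molecules at ωB97M-V/def2-TZVP//B3LYP-D3(BJ)/def2-SVP in the gas phase turned out 5.1 kcal/mol too high.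

The step as a whole carries a reaction energy of -57.6 kcal/mol between the separate, relaxed molecules of the two sides, in electronic energy at ωB97M-V/def2-TZVP//B3LYP-D3(BJ)/def2-SVP in the gas phase.

What does the climb ask of each molecule? Partner A needs 19.9 kcal/mol of electronic energy to distort partner A into its transition-state shape at B3LYP-D3(BJ)/def2-SVP in the gas phase. Partner B needs 9.1 kcal/mol of electronic energy to distort partner B into its transition-state shape at B3LYP-D3(BJ)/def2-SVP in the gas phase. Against these two costs we set an electronic interaction energy of -23.0 kcal/mol between the two distorted partners at the transition state at B3LYP-D3(BJ)/def2-SVP in the gas phase.

Now let us look at the geometry of the saddle point itself. The optimised structure shows a C8-C4 distance of 2.56 Å at the transition state. The forecast of 2.50 Å for C8-C4 turned out 0.06 Å too short, which counts as a hit. The other contact shows a C5-C7 distance of 2.27 Å. The forecast of 2.20 Å for C5-C7 turned out 0.07 Å too short, which counts as a hit.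

For scale, we note a C8-C4 distance of 1.58 Å at the product end of the path and a C5-C7 distance of 1.54 Å.

The saddle point has a single imaginary frequency of 360i cm-1, and along the path the bonds change in one stage. In that motion, C8-C4 makes up 28% of the stretching of the two forming bonds in the imaginary mode. On the same count, C5-C7 makes up 72% of the stretching of the two forming bonds in the imaginary mode.

Lengths are one yardstick, and we want a second one on the board. The bond orders are of Wiberg's kind, in the IAO basis and the charges are IAO charges, at B3LYP-D3(BJ)/def2-SVP. The two new contacts show C8-C4 with a bond order of 0.22 at the transition state and C5-C7 with a bond order of 0.33. Beside them we write C4-C7 with a bond order of 1.59 and C5-N6 with a bond order of 1.36. For the pair of forming bonds we also have a synchronicity of 0.83 at the transition state. On average the two forming bonds stand at 28% of their change in bond order at the transition state. The blind forecast that the transition state would be central does not hold: the saddle point is early.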